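The step as drawn is `C[Se@:5](=[O:2])[CH2:1][CH2:9]c1ccccc1F>>C[Se:5][OH:2].Fc1ccccc1[CH:9]=[CH2:1]`. What sits on the reacting atoms? Se5 carries a methyl group and O2, and its third neighbour is C1, a methylene carbon. C1 is joined to C9, and C9 carries H9 and a benzene ring that has fluorine on the carbon next to the point of attachment. On the right of the arrow, Se5 keeps its methyl group and O2, which now carries the former H9, while C1 and C9 form a vinyl group on the ring.

What has to change to get there? H9-C9 breaks and C1-Se5 breaks, H9-O2 forms, C9-C1 rises to a double bond and Se5-O2 drops to a single bond. As drawn, from left to right, this step is a selenoxide syn elimination. At the saddle point the reacting atoms form a ring of five atoms. That saddle point and the minima on both sides were optimised at B3LYP-D3(BJ)/def2-SVP in the gas phase, and every other level here is a single point on those geometries.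

Nothing in the drawing tells how high the barrier stands. So a sceptic has three things to ask. What barrier does each level give for this saddle point? What reaction energy does each level give? And how far does each barrier stand from the figure at the geometry's own level?

What follows is electronic energy at B3LYP-D3(BJ)/def2-SVP in the gas phase wherever nothing else is named, with each barrier counted from the reactant at its lowest located minimum. The figure to test is a barrier of 18.1 kcal/mol in electronic energy above the reactant at its lowest located minimum at B3LYP-D3(BJ)/def2-SVP in the gas phase. Next in line stands a barrier of 18.9 kcal/mol in electronic energy above the reactant at its lowest located minimum at PBE0-D3(BJ)/def2-SVP//B3LYP-D3(BJ)/def2-SVP in the gas phase. The next basis set yields a barrier of 21.9 kcal/mol in electronic energy above the reactant at its lowest located minimum at PBE0-D3(BJ)/def2-TZVP//B3LYP-D3(BJ)/def2-SVP in the gas phase. A third functional brings a barrier of 22.9 kcal/mol in electronic energy above the reactant at its lowest located minimum at ωB97X-D/def2-SVP//B3LYP-D3(BJ)/def2-SVP in the gas phase. Its next basis set yields a barrier of 26.2 kcal/mol in electronic energy above the reactant at its lowest located minimum at ωB97X-D/def2-TZVP//B3LYP-D3(BJ)/def2-SVP in the gas phase. The remaining single point brings a barrier of 22.7 kcal/mol in electronic energy above the reactant at its lowest located minimum at M06-2X/6-31G(d)//B3LYP-D3(BJ)/def2-SVP in the gas phase.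

Now the two ends of the path. What lies between the two sides of the arrow? For the geometry's own level, the calculation has a reaction energy in electronic energy between the separate, relaxed molecules of the two sides at B3LYP-D3(BJ)/def2-SVP in the gas phase that comes to 2.6 kcal/mol. The next two single points yield a reaction energy in electronic energy between the separate, relaxed molecules of the two sides at PBE0-D3(BJ)/def2-SVP//B3LYP-D3(BJ)/def2-SVP in the gas phase that comes to 6.5 kcal/mol and a reaction energy in electronic energy between the separate, relaxed molecules of the two sides at PBE0-D3(BJ)/def2-TZVP//B3LYP-D3(BJ)/def2-SVP in the gas phase that comes to 7.5 kcal/mol. The two after them yield a reaction energy in electronic energy between the separate, relaxed molecules of the two sides at ωB97X-D/def2-SVP//B3LYP-D3(BJ)/def2-SVP in the gas phase that comes to 3.2 kcal/mol and a reaction energy in electronic energy between the separate, relaxed molecules of the two sides at ωB97X-D/def2-TZVP//B3LYP-D3(BJ)/def2-SVP in the gas phase that comes to 4.6 kcal/mol. The remaining one yields a reaction energy in electronic energy between the separate, relaxed molecules of the two sides at M06-2X/6-31G(d)//B3LYP-D3(BJ)/def2-SVP in the gas phase that comes to 2.8 kcal/mol.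

That leaves the third question, taken in the same order. For the first single point, in electronic energy in the gas phase, the change from B3LYP-D3(BJ)/def2-SVP to PBE0-D3(BJ)/def2-SVP//B3LYP-D3(BJ)/def2-SVP moves the barrier, counted from the reactant at its lowest located minimum, by 0.8 kcal/mol, which counts as about the same. For the second, in electronic energy in the gas phase, the change from B3LYP-D3(BJ)/def2-SVP to PBE0-D3(BJ)/def2-TZVP//B3LYP-D3(BJ)/def2-SVP raises the barrier, counted from the reactant at its lowest located minimum, by 3.8 kcal/mol. For the third, in electronic energy in the gas phase, the change from B3LYP-D3(BJ)/def2-SVP to ωB97X-D/def2-SVP//B3LYP-D3(BJ)/def2-SVP raises the barrier, counted from the reactant at its lowest located minimum, by 4.8 kcal/mol. For the fourth, in electronic energy in the gas phase, the change from B3LYP-D3(BJ)/def2-SVP to ωB97X-D/def2-TZVP//B3LYP-D3(BJ)/def2-SVP raises the barrier, counted from the reactant at its lowest located minimum, by 8.1 kcal/mol. For the fifth, in electronic energy in the gas phase, the change from B3LYP-D3(BJ)/def2-SVP to M06-2X/6-31G(d)//B3LYP-D3(BJ)/def2-SVP raises the barrier, counted from the reactant at its lowest located minimum, by 4.6 kcal/mol.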